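Can you walk me through what happens to the atoms in `C[C:3](=O)/[N:8]=[N:6]\[CH2:1][OH:5]>>[N-:8]=[N+:6]=[CH2:1].C[C:3](=O)[OH:5]`?

Gladly, and we begin with the bonds that have to be made and broken. C3-O5 forms, C3-N8 breaks and C1-O5 breaks. C1-N6 rises to a double bond. Two bonds break and one new bond forms, all within one reaction step.

Read the starting molecule `C[C:3](=O)/[N:8]=[N:6]\[CH2:1][OH:5]` atom by atom. C3 is the carbonyl carbon and carries a methyl group. N8 is bonded to C3, N6 is joined to N8 by a double bond, and C1 stands on N6 with the hydroxyl oxygen O5 on it. Now read the products. In `C[C:3](=O)[OH:5]` O5 is bonded to C3 and keeps its hydrogen, and the carbonyl oxygen and the methyl group are still on C3. In `[N-:8]=[N+:6]=[CH2:1]` the chain N8, N6, C1 remains, with a negative formal charge on N8 and a positive one on N6, and C1 keeps its two hydrogens. N8 and N6 are joined by a double bond as drawn on both sides of the arrow. The oxygen O5 thus moves from C1 to C3, and the two nitrogens and C1 leave as one molecule. Trace the changing bonds around and you pass C3, O5, C1, N6 and N8 and arrive at C3 again: at the transition state these reacting atoms form a ring of five atoms.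

Now the path itself, which is what your question is about. Let us walk it from the reactant end towards the product end. Unless something else is named, an energy here is an electronic energy at B3LYP-D3(BJ)/def2-SVP in the gas phase, and a barrier is counted from the minimum at the reactant end of the path. By bond order is meant the Wiberg bond order in the IAO basis, by charge the IAO charge.

Take C3, O5 and N8 as the atoms to watch: at 4% of the stretch of the path in which the bonds change the electronic energy at B3LYP-D3(BJ)/def2-SVP in the gas phase is 7.2 kcal/mol above the minimum at the reactant end of the path, with C3-O5 at 2.08 Å (bond order 0.13), C3-N8 at 1.47 Å (0.98), C1-O5 at 1.40 Å (0.99).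

Do the bonds change together or one after the other? Along the path the bonds change in one stage. C3-O5 reaches half of its change at 47% of the stretch of the path in which the bonds change, C1-O5 reaches half of its change at 47% of that stretch, and C3-N8 reaches half of its change at 59% of that stretch.

Where does the transition state lie? The transition state lies at 54% of that stretch, and judged by how far the bond changes have come, the transition state is central.

How high is it? The calculation gives a 49.7 kcal/mol barrier in electronic energy above the minimum at the reactant end of the path at B3LYP-D3(BJ)/def2-SVP in the gas phase. Beside it stands a 51.8 kcal/mol barrier in electronic energy above the minimum at the reactant end of the path at ωB97M-V/def2-TZVP//B3LYP-D3(BJ)/def2-SVP in the gas phase.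

Which of the two breaking bonds has come further at that point? C1-O5 is further along than C3-N8 at the transition state. The bonds at O5 and C3 are the ones to read there: at 54% of the stretch of the path in which the bonds change the electronic energy at B3LYP-D3(BJ)/def2-SVP in the gas phase is 49.7 kcal/mol above the minimum at the reactant end of the path, with C3-O5 at 1.59 Å (bond order 0.68), C3-N8 at 1.73 Å (0.60), C1-O5 at 1.97 Å (0.39).

At 54% of that stretch the path is not yet at its end: the energy there lies 62.6 kcal/mol above the minimum at the product end of the path. The step as a whole has a reaction energy of -12.9 kcal/mol in electronic energy between the minima at the two ends of the path at B3LYP-D3(BJ)/def2-SVP in the gas phase.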